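In `C[c:9]1[n:8][n:6][cH:11][n:10][n:2]1.CC[C:3](C)=[CH2:5]>>CC[C@@:3]1(C)[C@@H:11]2[N:6]=[N:8][C@@:9](C)([N:2]=[N:10]2)[CH2:5]1`, two bonds have to be made, C9-C5 and C11-C3, and no bond between two atoms is broken outright. As drawn, from left to right, this step is a Diels-Alder reaction of an azine with an alkene or allene. On the left stand two molecules. `C[c:9]1[n:8][n:6][cH:11][n:10][n:2]1` is a six-membered ring of two carbons and four nitrogens, with one methyl group on a ring carbon. `[CH2:5]=[C:3](C)CC` is an open-chain alkene with a terminal methylene group. C9 is the ring carbon with the methyl group, and C11 is the ring carbon with hydrogen. At the alkene, C5 is the methylene end with two hydrogens, and C3 carries a methyl group and an ethyl group. C5-C3 drops to a single bond. In the ring, C9-N2, C9-N8, N10-C11 and N6-C11 each drop to a single bond, while N2-N10 and N8-N6 each rise to a double bond. On the right stands one molecule, `CC[C@:3]1(C)[CH2:5][C@:9]2(C)[N:2]=[N:10][C@H:11]1[N:6]=[N:8]2`, a bicyclic compound with C9 and C11 as its bridgeheads. Three bridges of two atoms each join these bridgeheads: N8 and N6, N2 and N10, and C5 and C3. As drawn, the product has three stereocentres, C3, C9 and C11. Each reaction energy is the difference between the separate, relaxed molecules of the two sides: what the product side has, less what the reactant side has; throughout this class two molecules become one; energies, geometries and harmonic frequencies alike come from B3LYP-D3(BJ)/def2-SVP, gas phase. This step's reaction energy is -20.9 kcal/mol in electronic energy and -16.4 kcal/mol with zero-point energy: a correction of +4.5 kcal/mol. Zero-point energy is what vibrations hold even at absolute zero; where two molecules join, part of their translation and rotation turns into new vibrations, which add to the product side's zero-point energy. Across all classes, over 22,029 computed steps in which two molecules become one (none larger than 28 non-hydrogen atoms), the median of the corrections is +4.5 kcal/mol and four in five fall between +3.4 kcal/mol and +5.6 kcal/mol; a step of an unknown class can go by this: add 4.5 kcal/mol to its electronic reaction energy, give or take 1.1 kcal/mol. That margin comes from the classes counted, most of them cycloadditions, and holds less often outside them. In this class by itself 586 steps are counted: a median correction of +4.1 kcal/mol, with four in five from +3.6 kcal/mol to +4.6 kcal/mol; this step's own correction lies inside that range. The finer rule puts the reaction energy with zero-point energy of a further step of the class at its electronic reaction energy plus 4.1 kcal/mol, margin 0.5 kcal/mol (how far that range reaches from its median); such a margin covers the correction alone and says nothing of how accurate either reaction energy is. For this step the coarser estimate, -16.4 kcal/mol, meets the computed value to the tenth. By the class's median, -20.9 kcal/mol plus 4.1 kcal/mol, the estimate for this step is -16.8 kcal/mol: a gap of 0.4 kcal/mol to the computed -16.4 kcal/mol, inside the class's margin of 0.5 kcal/mol; of the two the rule by the count of molecules lands nearer.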